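The bonds to be made in `COC(=O)C[N+:2](=[CH2:1])[O-:9].C/[CH:6]=[CH:8]\C(F)(F)F>>COC(=O)C[N:2]1[CH2:1][C@@H:6](C)[C@@H:8](C(F)(F)F)[O:9]1` are C1-C6 and O9-C8. C1-N2 drops to a single bond, and C6-C8 drops to a single bond. The molecule `[CH2:1]=[N+:2]([O-:9])CC(=O)OC` stays the same in both reactions of this pair, and the alkene is what varies. In the trifluoromethyl member the alkene is `C/[CH:6]=[CH:8]\C(F)(F)F`, and in the cyanomethyl member it is `C/[CH:6]=[CH:8]\CC#N`. A methyl group stands on C6 in both. The varied group stands directly on C8, an atom that gains a bond. In the trifluoromethyl group the three fluorines sit on the carbon bonded to C8, while in the cyanomethyl group a methylene carbon stands between C8 and the cyano group. What does this one change do to the barrier? And at the transition state, how do O9-C8 and C1-C6 compare between the members, and what charge sits on C8?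

For the energies, unless the sentence names something else, read every energy as electronic energy at ωB97M-V/def2-TZVP on geometries from B3LYP-D3(BJ)/def2-SVP in the gas phase and every barrier as measured from the separated molecules. Across the pair, from the trifluoromethyl member to the cyanomethyl member the barrier in electronic energy above the separated molecules at ωB97M-V/def2-TZVP//B3LYP-D3(BJ)/def2-SVP in the gas phase goes up by 1.2 kcal/mol, from 11.5 kcal/mol to 12.7 kcal/mol.

Now the transition states. The bond to ask about is O9-C8, on the carbon that carries the varied group, and then C1-C6 at the other alkene carbon. For bonds and charges, by bond order is meant the Wiberg bond order in the IAO basis, by charge the IAO charge, at B3LYP-D3(BJ)/def2-SVP. For the two new bonds and the carbons of C1-C6, the two members are about the same in the share of its change in bond order that C1-C6 has made, the share of its change in bond order that O9-C8 has made, the charge on C1 and the charge on C6, all at the transition state. On C8 itself, where the group was changed, the charge on C8 at the transition state of the cyanomethyl member, -0.07 e, is more positive than that at the transition state of the trifluoromethyl member, -0.16 e. Its partner in the new bond, O9, carries a charge of -0.42 e on O9 at the transition state of the trifluoromethyl member and a charge of -0.44 e on O9 at the transition state of the cyanomethyl member.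

The step ends in `COC(=O)CN1C[C@@H](C)[C@@H](C(F)(F)F)O1` and `COC(=O)CN1C[C@H](C)[C@H](CC#N)O1`, each with a ring of five atoms. Between these rings and their starting molecules, the reaction energy in electronic energy between the separate, relaxed molecules of the two sides at ωB97M-V/def2-TZVP//B3LYP-D3(BJ)/def2-SVP in the gas phase for the trifluoromethyl member, -37.7 kcal/mol, and that for the cyanomethyl member, -38.7 kcal/mol, are about the same. A second computed pair of barriers stands beside the first, and the barrier in electronic energy above the separated molecules at B3LYP-D3(BJ)/def2-SVP in the gas phase for the trifluoromethyl member, 4.2 kcal/mol, and that for the cyanomethyl member, 4.2 kcal/mol, are about the same.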